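How high is the barrier that holds this ring in its chair? Start with the drawing and work your way toward the answer.

`[CH:5]1([CH2:3][CH2:6][CH2:1][CH2:4][CH2:7]1)[C@H:2](C)C[C@H](Br)C(=O)Nc1sc(C(F)(F)F)nn1`

What happens here is a cyclohexane ring moving out of its chair. Follow the moving part, C5-C3-C6-C1-C4-C7, around the ring and back to C5. Only C5 carries a substituent, and the other ring carbons hold hydrogens alone. On C5 sits C2, a stereocentre bearing a methyl group and a methylene group. That methylene leads to a second stereocentre, a carbon bearing bromine, and from there to an amide. The amide nitrogen is attached to a thiadiazole ring with a trifluoromethyl group on it. All of this chain rides along on the ring while the ring itself does the folding.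

OrbMol v2 (a neural network potential) yielded both geometries and energies. The drawing leaves the ring's shape open, so ask it directly. Where does the side chain stand at the start? The chair is the one in which C2 on C5 is equatorial. What does the ring turn into? The two minima are a chair and a twist-boat. How deep is the pucker at each stage? In the chair the ring's puckering amplitude is 0.58 Å, at the saddle point 0.59 Å, in the twist-boat 0.78 Å.

The potential was fitted to ωB97M-V/def2-TZVPD. Now turn from shape to energy and return to the opening question.

The measure is gas-phase electronic energy, from the starting minimum, unless noted. The ring has to cross an 11.5 kcal/mol barrier in electronic energy. The path began from one starting conformer. The twist-boat sits behind a return barrier of 5.0 kcal/mol in electronic energy. Counted from the start, the final form is 6.5 kcal/mol higher in electronic energy. Add the thermal terms and you get 11.7 kcal/mol as the free energy of activation at 298 K (low modes after Grimme). The free energy of the step at 298 K comes to 6.9 kcal/mol. This is the first leg of a ring inversion; the way on to the other chair was not computed.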